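Here is the step, `N#Cc1ccc([C:1]#[N+:8][CH2-:4])cc1.CN(C)[C:3]#[N:5]>>CN(C)[C:3]1=[N:5][CH2:4][N:8]=[C:1]1c1ccc(C#N)cc1`: which bonds change, what does its transition state look like, and how high is the barrier?

Two bonds have to be made, C1-C3 and C4-N5, and the product as drawn carries them in a five-membered ring. C3-N5 and C1-N8 are each drawn triple on the left and double on the right. As drawn, from left to right, this step is a 1,3-dipolar cycloaddition of a nitrile ylide to a cyano group. Partner A is `[CH2-:4][N+:8]#[C:1]c1ccc(C#N)cc1`, which bears C1, C4 and N8, and partner B is `CN(C)[C:3]#[N:5]`, which bears C3 and N5. In partner A, N8 carries the formal positive charge and C4, a methylene end, carries the formal negative charge. Now look at what sits on the reacting atoms: C1 carries a benzene ring with a cyano group at its para position, and C3 carries the dimethylamino group.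

That leaves several questions open. Does an intermediate stand on the path? How long are the new bonds at the saddle point, and how far has each come?

The path has a single stage. The optimised saddle point has C1-C3 at 2.21 Å and C4-N5 at 2.47 Å at the transition state, and it shows a single imaginary frequency of 312i cm-1. For comparison, the calculation has a C1-C3 distance of 1.51 Å at the product end of the path and a C4-N5 distance of 1.44 Å.

To say how far the bonds have come, we need a measure: the bond orders are of Wiberg's kind, in the IAO basis and the charges are IAO charges, at B3LYP-D3(BJ)/def2-SVP. On that measure, the bond order of C4-N5 at the transition state, 0.19, is smaller than that of C1-C3, 0.29. The saddle point also has C3-N5 with a bond order of 2.49 at the transition state. On average the two forming bonds stand at 23% of their change in bond order, and this is an early transition state.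

How does charge shift on the two atoms of C4-N5? The calculated structures have -0.25 e on C4 at the reactant end of the path and -0.14 e on C4 at the transition state. For the other atom of that pair, the values are -0.34 e on N5 at the reactant end of the path and -0.38 e on N5 at the transition state.

Now for the energies: unless something else is named, barriers are counted from the complex of the two partners and given in free energy (low modes after Grimme, 1 atm), in the gas phase, at ωB97M-V/def2-TZVP//B3LYP-D3(BJ)/def2-SVP. What does it cost to bend each partner into shape? The electronic distortion energy of partner A at B3LYP-D3(BJ)/def2-SVP in the gas phase, 11.3 kcal/mol, and that of partner B, 11.5 kcal/mol, are about the same. Against that cost stands an electronic interaction energy of -17.6 kcal/mol between the two distorted partners at the transition state at B3LYP-D3(BJ)/def2-SVP in the gas phase.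

How high is the step as a whole? The calculation puts it at a barrier that comes to 17.8 kcal/mol above the complex of the two partners, in free energy (low modes after Grimme, 1 atm) at ωB97M-V/def2-TZVP//B3LYP-D3(BJ)/def2-SVP in the gas phase. And where does the step end? The path closes with a reaction energy that comes to -56.5 kcal/mol between the minima at the two ends of the path, in free energy (low modes after Grimme, 1 atm) at ωB97M-V/def2-TZVP//B3LYP-D3(BJ)/def2-SVP in the gas phase.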